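Put yourself in the forecaster's seat and look at `CC(=O)OC[C:7]#[C:8][CH2:1][O:9][CH:4]=[CH2:2]`. The forecaster pictured one cyclic shift of six atoms with no stop on the way. You can trace that loop yourself: C2, C4, O9, C1, C8, C7 and back to C2. Read the drawn product, `CC(=O)OC[C:7]([CH2:2][CH:4]=[O:9])=[C:8]=[CH2:1]`, against the reactant. C2-C7 forms. O9-C1 breaks. C4-O9 rises to a double bond, and so an aldehyde stands where the vinyl ether stood. C2-C4 drops to a single bond. The triple bond C8-C7 and its neighbour C1-C8 end as the two double bonds of an allene.

What did the forecaster make of the substituents? It thought the acetoxymethyl group on C7 too remote to take part electronically, and it expected from it at the utmost a small upward push on the barrier. The forecaster judged that the vinyl ether end, bearing no substituent, would neither speed the breaking of the carbon-oxygen bond nor polarise the new carbon-carbon bond. The forecaster reasoned that an alkyne has to be bent toward an allene on the way up, so the barrier should lie somewhat above that of the allyl relative. For the geometry, it expected the carbon-oxygen bond to be clearly stretched and the new carbon-carbon contact to be the longer of the two distances. And where along the path would the saddle point sit? The forecaster concluded that it should sit near the middle.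

Now to the optimised saddle point, where the reacting atoms do form a ring of six atoms. It carries a single imaginary frequency of 520i cm-1, and the path has a single stage. How close have the two carbons come? The new contact shows a C2-C7 distance of 2.11 Å at the transition state, on its way to a C2-C7 distance of 1.52 Å at the product end of the path. The blind forecast of 2.25 Å for C2-C7 at the transition state is 0.14 Å longer than the calculated value and counts as a hit. Turn next to the ether linkage, which starts from an O9-C1 distance of 1.42 Å at the reactant end of the path. In the ring the calculation finds an O9-C1 distance of 1.72 Å at the transition state. For this bond, the forecast of 1.98 Å for O9-C1 is 0.26 Å longer than the calculated value.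

Distances are one way to look at the ring; bond orders are another. A word on definitions: charges are IAO charges and bond orders are Wiberg bond orders in the IAO basis, at B3LYP-D3(BJ)/def2-SVP. The two bonds you have just met have a bond order of 0.38 for C2-C7 at the transition state and a bond order of 0.58 for O9-C1. Around the rest of the loop you find a bond order of 1.33 for C4-O9, a bond order of 1.33 for C1-C8 and a bond order of 1.49 for C2-C4. The former triple bond keeps a bond order of 2.32 for C8-C7. How far along is that, counted against the product? C2-C7 has covered 39% of the way to its product bond order at the transition state, and O9-C1 has covered 39% of the way to its product bond order. That brings you to the place of the saddle point on the path: the blind forecast that the transition state would be central does not hold: this is an early transition state.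

The energies remain. You need the convention once: unless something else is named, an energy here is an electronic energy with zero-point energy at ωB97M-V/def2-TZVP on geometries from B3LYP-D3(BJ)/def2-SVP in the gas phase, and a barrier is counted from the reactant at its lowest located minimum. From reactant to product the computed change is a -24.1 kcal/mol reaction energy in electronic energy with zero-point energy between the separate, relaxed molecules of the two sides at ωB97M-V/def2-TZVP//B3LYP-D3(BJ)/def2-SVP in the gas phase. And how high is the climb to the six-atom ring? The result is a barrier in electronic energy with zero-point energy above the reactant at its lowest located minimum at ωB97M-V/def2-TZVP//B3LYP-D3(BJ)/def2-SVP in the gas phase that comes to 30.2 kcal/mol. Against that number, the blind forecast of 31.0 kcal/mol for the barrier in electronic energy with zero-point energy above the reactant at its lowest located minimum at ωB97M-V/def2-TZVP//B3LYP-D3(BJ)/def2-SVP in the gas phase lies 0.8 kcal/mol over the calculated value and counts as a hit.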